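`C1CC[S:3]C1.C=C[CH2:9][Cl:5]`

Question: how high is the barrier of the step below, and what decides which number deserves that name?

Answer: the sulfide is a saturated ring of five atoms, four carbons and one sulfur. S3 is that sulfur, and a ring methylene group stands on each side of it. The second molecule has a methylene carbon, C9, that bears Cl5 on one side and a vinyl group on the other. The step as drawn is `C1CC[S:3]C1.C=C[CH2:9][Cl:5]>>C=C[CH2:9][S+:3]1CCCC1.[Cl-:5]`. S3-C9 forms and C9-Cl5 breaks. The vinyl group stands unchanged on both sides of the arrow. The left side holds two neutral molecules. The right side holds a cation with three carbons on S3, and a free chloride ion. The step drawn here, read from left to right, is a bimolecular alkylation of a sulfide by an alkyl halide to a sulfonium salt.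

From these structures the forecaster reasoned that the vinyl group should loosen the carbon-chlorine bond and lower the barrier against a plain primary alkyl chloride. It expected the ring sulfur to be a good nucleophile with open access to C9. The forecaster judged chloride a competent leaving group. For the far end of the step, the forecaster argued that solvation of both ions should outweigh the trade of a carbon-chlorine bond for a weak sulfur-carbon bond. The products should therefore sit close to the reactants and slightly downhill.

Now for the numbers: energies are given in electronic energy at ωB97M-V/def2-TZVP//B3LYP-D3(BJ)/ma-def2-SVP (with p functions on hydrogen) in a conductor-like polarizable continuum model of acetonitrile, unless something else is named, and a barrier is counted from the separated molecules; the geometries were optimised in that medium too. For this step the calculation finds a 17.7 kcal/mol barrier in electronic energy above the separated molecules at ωB97M-V/def2-TZVP//B3LYP-D3(BJ)/ma-def2-SVP (with p functions on hydrogen) in a conductor-like polarizable continuum model of acetonitrile. The blind forecast of 20.0 kcal/mol for the barrier in electronic energy above the separated molecules at ωB97M-V/def2-TZVP//B3LYP-D3(BJ)/ma-def2-SVP (with p functions on hydrogen) in a conductor-like polarizable continuum model of acetonitrile lies 2.3 kcal/mol over the calculated value.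

From where is that barrier counted? The two partners can also meet in a complex, and that minimum serves as a second starting point. Counted from there, the same saddle point stands at a 20.3 kcal/mol barrier in electronic energy above the complex of the two partners at ωB97M-V/def2-TZVP//B3LYP-D3(BJ)/ma-def2-SVP (with p functions on hydrogen) in a conductor-like polarizable continuum model of acetonitrile. The distance between the two zeros can also be read at the level of the geometries. Counted from the complex of the two partners the barrier in electronic energy at B3LYP-D3(BJ)/ma-def2-SVP (with p functions on hydrogen) in a conductor-like polarizable continuum model of acetonitrile is 3.6 kcal/mol higher than counted from the separated molecules. Keep basis-set superposition in mind: with a double-zeta basis, partners that sit close use each other's basis functions, so the complex and the saddle point both come out a few kcal/mol too low relative to the separated molecules.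

The next question is what the choice of level does to one and the same set of geometries. With the saddle point and the minima on both sides kept as optimised at B3LYP-D3(BJ)/ma-def2-SVP (with p functions on hydrogen), the barrier in electronic energy above the separated molecules in a conductor-like polarizable continuum model of acetonitrile comes to 6.3 kcal/mol at B3LYP-D3(BJ)/ma-def2-SVP (with p functions on hydrogen), 18.3 kcal/mol at M06-2X/def2-TZVP, 17.0 kcal/mol at ωB97X-D/def2-TZVP and 17.7 kcal/mol at ωB97M-V/def2-TZVP.

Where does the step lead? The two sides as separate molecules show a -1.7 kcal/mol reaction energy in electronic energy between the separate, relaxed molecules of the two sides at ωB97M-V/def2-TZVP//B3LYP-D3(BJ)/ma-def2-SVP (with p functions on hydrogen) in a conductor-like polarizable continuum model of acetonitrile. As for the balance of the two sides, the blind forecast of -3.0 kcal/mol for the reaction energy in electronic energy between the separate, relaxed molecules of the two sides at ωB97M-V/def2-TZVP//B3LYP-D3(BJ)/ma-def2-SVP (with p functions on hydrogen) in a conductor-like polarizable continuum model of acetonitrile lies 1.3 kcal/mol under the calculated value and counts as a hit. The path has a -6.2 kcal/mol reaction energy in electronic energy between the minima at the two ends of the path at ωB97M-V/def2-TZVP//B3LYP-D3(BJ)/ma-def2-SVP (with p functions on hydrogen) in a conductor-like polarizable continuum model of acetonitrile. The same path shows a -10.4 kcal/mol reaction energy in electronic energy between the minima at the two ends of the path at B3LYP-D3(BJ)/ma-def2-SVP (with p functions on hydrogen) in a conductor-like polarizable continuum model of acetonitrile.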